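At the reactant end of the path, before any bond has started to change, there is one molecule with one six-membered ring. The step as drawn is `CC(C)[C:3]1=[CH:7][CH2:2][N:9]=[N:6][C@@H:5]1C>>CC(C)/[C:3]([CH:7]=[CH2:2])=[CH:5]\C.[N:9]#[N:6]`. As drawn, from left to right, this step is a retro-Diels-Alder loss of dinitrogen from a 3,6-dihydropyridazine to a diene.

Going round the ring of `CC(C)[C:3]1=[CH:7][CH2:2][N:9]=[N:6][C@@H:5]1C`, the atoms stand in the order C3, C7, C2, N9, N6, C5, and C5 is bonded back to C3. The ring thus holds four carbons and two adjacent nitrogens. It contains two double bonds: C7-C3 between two carbons and N6-N9 between the two nitrogens. The nitrogen pair is tied into the ring at its two ends by single bonds, C2-N9 on one side and C5-N6 on the other.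

The reacting atoms carry different groups. C2 is a methylene carbon with two hydrogens and no other substituent. C5 bears one hydrogen and a methyl group and is the one stereocentre of the drawn molecule. C7 bears one hydrogen, and C3 bears the isopropyl group and no hydrogen. C3 is the direct neighbour of C5, while C7 is the direct neighbour of C2. N6 and N9 bear neither hydrogen nor any group.

Two bonds break in this step, C2-N9 and C5-N6, and the ring opens into two molecules. The nitrogen pair departs as `[N:9]#[N:6]`, with N6-N9 becoming its triple bond. On the carbon side, C2-C7 rises to a double bond, C3-C5 rises to a double bond, and C7-C3 drops to a single bond. No hydrogen changes its atom. The remaining product is the diene `[CH2:2]=[CH:7]/[C:3](=[CH:5]/C)C(C)C`, a chain of four carbons running C2, C7, C3, C5 with a double bond at each end of it. C2 is now its methylene end. The isopropyl group sits on the inner carbon C3, and the methyl group sits on the outer carbon C5. These two groups are drawn on the same side of C3-C5.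

A bond's progress is the share made of its change in Wiberg bond order from end to end of the path; the energies, electronic, in the gas phase, at B3LYP-D3(BJ)/def2-SVP, count from the minimum at the reactant end of the path. 8.7 kcal/mol is the barrier, -31.2 kcal/mol the reaction energy. At the saddle point C2-N9 measures 1.81 Å (bond order 0.60) and C5-N6 measures 1.85 Å (bond order 0.56). On the mean the two breaking bonds have come 38% of their way at the saddle point; the 274 steps of its class computed alike show a median of 38%, eight of ten between 35% and 41%: this step lies inside that span. Of these steps the half with a reaction energy of -31.5 kcal/mol or under has its saddle points at a median of 38%, the other half at 39%: in this class the two halves do not part clearly; this step is of the less downhill half. Three classes, computed alike and ordered by their median reaction energies, each with that median and, behind it, the median of how far the bonds have come at its saddle points: this step's own class, 274 steps: -31.5 kcal/mol, 38%; 415 steps of the kind a 1,3-dipolar cycloaddition of a nitrone to an alkene: -20.9 kcal/mol, 39%; 34 steps of the kind a Nazarov cyclisation: -2.8 kcal/mol, 45%.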